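Study notes on one cycloaddition, forecast against calculation. The forecaster could see the two structures, the bonds that change, the level and the medium, and it could see no number from the calculation. The reaction as drawn: `[CH2:3]=[N+:9]=[N-:5].CCOC(=O)C[C:7]#[CH:6]>>CCOC(=O)C[C:7]1=[CH:6][N:5]=[N:9][CH2:3]1`. As drawn, from left to right, this step is a 1,3-dipolar cycloaddition of a diazo compound to an alkyne. Partner A is `[CH2:3]=[N+:9]=[N-:5]`, which bears C3, N5 and N9, and partner B is `[CH:6]#[C:7]CC(=O)OCC`, which bears C6 and C7.

Reading the drawing before anything else. C3, the carbon end of partner A, ends up joined to C7, the internal alkyne carbon, which carries the methylene with the ester group behind it. N5, the terminal nitrogen, ends up joined to C6, the alkyne carbon that bears the hydrogen. N9 stays between C3 and N5, so the product holds a ring of five atoms: C3, N9, N5, C6 and C7. Two bonds form: C3-C7 and N5-C6. C3-N9 is double on the left of the arrow and single on the right, and C7-C6 is triple on the left and double on the right.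

It judged that the substituent on C7 was weak and that the alkyne was not strongly activated. The forecaster reasoned that bending the linear dipole and the alkyne toward the ring should carry a cost. It expected that cost and the unactivated alkyne to fix the barrier above the complex of the two partners, and it guessed a figure for that. It expected both forming bonds to be long at the saddle point. The forecaster pictured C3-C7 as shorter than N5-C6 because the carbon end of the dipole should lead the attack. The forecaster concluded that the transition state would be early because the bonds should still be distant from their final lengths.

Now the optimised saddle point, one forming bond at a time. The calculation has C3-C7 measuring 2.23 Å at the transition state. The forecast of 2.25 Å for C3-C7 was 0.02 Å too long, which counts as a hit. The nitrogen side of the ring has N5-C6 measuring 2.36 Å. On that distance, the forecast of 2.45 Å for N5-C6 was 0.09 Å too long, which counts as a hit. For scale, the optimised structures give C3-C7 measuring 1.49 Å at the product end of the path and N5-C6 measuring 1.42 Å.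

By bond order is meant the Wiberg bond order in the IAO basis, by charge the IAO charge, at B3LYP-D3(BJ)/def2-SVP. How far have the bonds come at the saddle point? The new bonds carry a bond order of 0.31 for C3-C7 at the transition state and a bond order of 0.25 for N5-C6. Inside the two partners, the old bonds stand at a bond order of 1.33 for C3-N9, a bond order of 2.57 for C7-C6 and a bond order of 2.30 for N9-N5. C3-C7 has made 30% of its change in bond order, and N5-C6 has made 22% of its change in bond order. The two forming bonds have made 26% of their change in bond order on average. Along the path the bonds change in one stage. As to the position of the saddle point on the path, the blind forecast that the transition state would be early holds: the saddle point is early.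

Now the energies. Energies are given in electronic energy at ωB97M-V/def2-TZVP//B3LYP-D3(BJ)/def2-SVP in the gas phase and a barrier is counted from the complex of the two partners, unless something else is named. The natural split comes next: what each partner pays to reach its shape at the saddle point, and what the two get back from each other. The 16.1 kcal/mol of electronic energy to distort partner A, the 11.3 kcal/mol of electronic energy to distort partner B and the electronic interaction energy of -15.3 kcal/mol between them add up to the barrier of 12.1 kcal/mol in electronic energy above the separated molecules at B3LYP-D3(BJ)/def2-SVP in the gas phase. Of the two costs, the electronic distortion energy of partner B at B3LYP-D3(BJ)/def2-SVP in the gas phase, 11.3 kcal/mol, is smaller than that of partner A, 16.1 kcal/mol. Charge moves across as well: partner A has given up 0.11 e of charge at the transition state, and partner B has taken up 0.11 e of charge at the transition state. On the orbital side, the gap from the HOMO of partner A to the LUMO of partner B at B3LYP-D3(BJ)/def2-SVP, 6.0 eV, and the gap from the HOMO of partner B to the LUMO of partner A at B3LYP-D3(BJ)/def2-SVP, 5.9 eV, are about the same. One check on the medium: at B3LYP-D3(BJ)/def2-SVP, in electronic energy, the SMD (solvation model based on density) continuum model of acetonitrile in place of the gas phase raises the barrier, counted from the separated molecules, by 2.4 kcal/mol. The step as a whole comes out with a -54.4 kcal/mol reaction energy in electronic energy between the minima at the two ends of the path at ωB97M-V/def2-TZVP//B3LYP-D3(BJ)/def2-SVP in the gas phase. Last comes the climb itself, with a barrier of 19.9 kcal/mol in electronic energy above the complex of the two partners at ωB97M-V/def2-TZVP//B3LYP-D3(BJ)/def2-SVP in the gas phase. The blind forecast of 14.0 kcal/mol for the barrier in electronic energy above the complex of the two partners at ωB97M-V/def2-TZVP//B3LYP-D3(BJ)/def2-SVP in the gas phase was 5.9 kcal/mol too low.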